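The forecaster could see the drawn structures, the bonds that change, and the level and medium to be used; it could see no energy, no distance and no bond order. The reactant `[CH2:4]1[O:9]C[C@H]2O[C@@H]12` is a five-membered cyclic ether fused to an epoxide. Its methylene carbon C4 stands next to the ring oxygen O9 and carries the two hydrogens H4a and H4b. In the labelled reaction, `C1[C@H]2O[C@H]2[CH2:4][O:9]1>>C1[C@H]2O[C@H]2[C-:4]=[O+:9]1.[H][H]`, C4-H4a breaks, C4-H4b breaks and H4a-H4b forms. Dihydrogen leaves, and C4 stays in the ring with two neighbours, drawn with a negative formal charge beside a positively charged O9. The three reacting atoms make up a three-membered ring at the saddle point.

From these structures the forecaster reasoned that two strong bonds from carbon to hydrogen would be given up for one bond between the hydrogens plus some support from the lone pair on O9. It expected the divalent carbon to be costly, and it expected the neighbouring oxygen to ease that cost somewhat. The epoxide was thought to be a spectator. The forecaster argued that the two hydrogens would have to pivot toward each other with poor overlap, so that the barrier should be very high. The forecaster inferred that the transition state should be late, since the products were expected to lie high above the reactant. On the geometry it guessed that the bond between H4a and H4b would be close to its final length, and that the bond from C4 to H4a would be strongly stretched.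

The geometry comes before the energies. The reactant minimum has a C4-H4a distance of 1.10 Å at the reactant end of the path and a C4-H4b distance of 1.11 Å. The calculation locates a saddle point with lengths of 0.94 Å for H4a-H4b and 1.30 Å for C4-H4a and 1.90 Å for C4-H4b at the transition state, and the released dihydrogen shows an H4a-H4b distance of 0.76 Å at the product end of the path. A word on definitions is needed for the bond orders: charges are IAO charges and bond orders are Wiberg bond orders in the IAO basis, at B3LYP-D3(BJ)/def2-SVP. By that measure, H4a-H4b has covered 45% of the way to its product bond order at the transition state, and C4-H4a has covered 46% of the way to its product bond order. For the third bond, C4-H4b has covered 58% of the way to its product bond order. Over the whole set, the three forming and breaking bonds have made 50% of their change in bond order on average. The calculation also finds that the path runs in one stage.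

The energies need a convention: unless something else is named, an energy here is an electronic energy at ωB97M-V/def2-TZVP on geometries from B3LYP-D3(BJ)/def2-SVP in the gas phase, and a barrier is counted from the minimum at the reactant end of the path. The calculation gives an 89.7 kcal/mol barrier in electronic energy above the minimum at the reactant end of the path at ωB97M-V/def2-TZVP//B3LYP-D3(BJ)/def2-SVP in the gas phase. The step ends with a reaction energy of 75.3 kcal/mol in electronic energy between the minima at the two ends of the path at ωB97M-V/def2-TZVP//B3LYP-D3(BJ)/def2-SVP in the gas phase.

The verdicts can now be taken item by item. On the height of the climb, the blind forecast of 88.0 kcal/mol for the barrier in electronic energy above the minimum at the reactant end of the path at ωB97M-V/def2-TZVP//B3LYP-D3(BJ)/def2-SVP in the gas phase came out 1.7 kcal/mol too low, which counts as a hit. On the distance between the two hydrogens, the blind forecast of 0.98 Å for H4a-H4b at the transition state came out 0.04 Å too long, which counts as a hit. On the stretched bond at carbon, the forecast of 1.55 Å for C4-H4a came out 0.25 Å too long. On the position of the saddle point along the path, the blind forecast that the transition state would be late does not hold: this is a central transition state.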